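Question: for the addition of `C=CC[N+:7](=[CH2:8])[O-:4]` to `C[C:1]#[C:6]C=O`, follow the bond changes along the computed path, locate the transition state and give the barrier.

The reacting atoms form a ring of five: C8, N7 and O4 come from the first molecule, C1 and C6 from the second. With labels the reactants are `C=CC[N+:7](=[CH2:8])[O-:4]` and `C[C:1]#[C:6]C=O`, and the product is `C=CC[N:7]1[CH2:8][C:1](C)=[C:6](C=O)[O:4]1`. In the first reactant N7 bears a formal positive charge, a double bond to the methylene carbon C8, a single bond to the negatively charged O4, and an allyl group that takes no part. In the second reactant C1 carries a methyl group and C6 carries the aldehyde group, and a triple bond joins the two carbons.

Reading reactants against product, two bonds form. C8-C1 forms between the methylene carbon and the methyl-bearing carbon of the alkyne. O4-C6 forms between the oxygen and the carbon that holds the aldehyde group. C8-N7 drops to a single bond. The triple bond between the two alkyne carbons is drawn as a double bond in the product. Both formal charges are gone in the product, which holds a five-membered ring with nitrogen and oxygen side by side.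

The drawn structures leave three things open. Where on the path does the transition state lie? Do the two new bonds close together or one after the other? How high is the barrier?

Two conventions come in at this point. For the bonds, by bond order is meant the Wiberg bond order in the IAO basis, by charge the IAO charge. For the energies, barriers are counted from the complex of the two partners; unless something else is named they are given in electronic energy, in the gas phase, at B3LYP-D3(BJ)/def2-SVP.

The place to look on the way up is the pair of contacts at the two ends of the three-atom unit, carbon to carbon on one side and oxygen to carbon on the other. In the calculation, at 26% of the stretch of the path in which the bonds change the electronic energy at B3LYP-D3(BJ)/def2-SVP in the gas phase is 11.5 kcal/mol above the complex of the two partners, with C8-C1 at 2.10 Å (bond order 0.34), O4-C6 at 2.41 Å (0.16).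

Where is the top of the path? According to the computed path, the transition state lies at 31% of the stretch of the path in which the bonds change. The optimised saddle point corresponds to a 12.0 kcal/mol barrier in electronic energy above the complex of the two partners at B3LYP-D3(BJ)/def2-SVP in the gas phase. A single-point energy on the same geometry yields a 16.9 kcal/mol barrier in electronic energy above the complex of the two partners at ωB97M-V/def2-TZVP//B3LYP-D3(BJ)/def2-SVP in the gas phase.

How do the two new bonds stand to one another in sequence? Along the path O4-C6 lags behind C8-C1.

What remains is the product end, where the same two contacts are read once again beside the energy of the closed ring. There, at 99% of the stretch of the path in which the bonds change the electronic energy at B3LYP-D3(BJ)/def2-SVP in the gas phase is 24.7 kcal/mol below the complex of the two partners, with C8-C1 at 1.53 Å (bond order 0.97), O4-C6 at 1.42 Å (0.98).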